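`[Cl:2][C:3][Cl:8].COC(=O)C[C:6]#[CH:7]`

Start with what the drawing alone can vouch for. C3 carries two chlorine atoms, Cl2 and Cl8, and no other group. C7 is the terminal carbon of the alkyne and bears one hydrogen. C6, the other alkyne carbon, bears a methylene group, and that methylene is joined to the carbonyl carbon of a methyl ester group. Written out, the step is `[Cl:2][C:3][Cl:8].COC(=O)C[C:6]#[CH:7]>>COC(=O)C[C:6]1=[CH:7][C@@:3]1([Cl:2])[Cl:8]`.

The step drawn here, read from left to right, is an addition of a singlet carbene to an alkyne (a cyclopropene forms).

Which bonds does the drawing commit to? Two bonds form, C3-C7 and C3-C6, and C7-C6, drawn triple on the left, is drawn double on the right. The drawn product holds a three-membered ring. Neither the height of a barrier nor the timing of the new bonds can be read from these lines.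

What might one say with no calculation at hand? The forecaster pictured the carbene carbon meeting the alkyne sideways with its empty orbital. The forecaster reasoned that the substituted carbon C6 should be the richer partner for that orbital (probably a mistake, since in such an alkyne the terminal carbon, here C7, is usually the richer one), so C3-C6 should change before C3-C7. The forecaster concluded that the path should run in two stages through one saddle point, with C3 attaching to C6 and C3-C7 closing afterwards. The forecaster reasoned that an alkyne should be a weaker nucleophile than an alkene, and that the strongly electrophilic carbene should make up part of the difference. The forecaster thought the ester group too remote through the chain to matter much, while the alkyl substituent on C6 should raise the donor ability of the alkyne somewhat. All of this should bear on the height of the barrier. The forecaster expected a strongly exothermic step because two strong sigma bonds should form at the cost of one pi bond. That should place the transition state early.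

What has to be fixed before any of this can be tested? The terms of the comparison come first. What follows is electronic energy at B3LYP-D3(BJ)/def2-SVP in the gas phase wherever nothing else is named, with each barrier counted from the complex of the two partners. The bond orders are of Wiberg's kind, in the IAO basis.

Which numbers would settle these matters? A position on the path, a height, and the progress of each new bond are all needed. The atoms to watch are C3, C6 and C7, and the distances to watch are those that separate C3 from the two alkyne carbons. Where do they stand at the opening of the stretch? 1% into the stretch of the path in which the bonds change, the electronic energy at B3LYP-D3(BJ)/def2-SVP in the gas phase stands at 0.4 kcal/mol above the complex of the two partners; C3-C7 is 2.64 Å long (bond order 0.09), C3-C6 is 2.87 Å long (0.08).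

Where along that stretch is the saddle point? The transition state comes at 23% of the stretch of the path in which the bonds change. Regarding its position, the blind forecast that the transition state would be early holds: judged by how far the bond changes have come, the transition state is early.

How high does the saddle point stand? The calculation gives a barrier of 1.3 kcal/mol in electronic energy above the complex of the two partners at B3LYP-D3(BJ)/def2-SVP in the gas phase. Beside it stands a barrier of 3.9 kcal/mol in electronic energy above the complex of the two partners at ωB97M-V/def2-TZVP//B3LYP-D3(BJ)/def2-SVP in the gas phase. As for the height, the blind forecast of 12.0 kcal/mol for the barrier in electronic energy above the complex of the two partners at B3LYP-D3(BJ)/def2-SVP in the gas phase came out 10.7 kcal/mol too high.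

Do the two new bonds change together or one after the other? At the transition state, C3-C7 and C3-C6 are about equally far along. And across the whole stretch? C3-C7 is half changed at 40% of the stretch of the path in which the bonds change. C3-C6 is half changed at 50% of that stretch. The blind forecast that C3-C6 would change before C3-C7 along the path is one the numbers lean against: they put C3-C7 ahead, though not by enough on every measure for a firm call. On the shape of the path: the forecast that the path would run in two stages does not hold: the path runs in one stage.

What remains to ask is how the atoms stand where the stretch closes. The two new bonds are again the ones to read. 100% into the stretch of the path in which the bonds change, the electronic energy at B3LYP-D3(BJ)/def2-SVP in the gas phase stands at 49.8 kcal/mol below the complex of the two partners; C3-C7 is 1.44 Å long (bond order 1.04), C3-C6 is 1.61 Å long (0.89). At 100% of that stretch the path is not yet at its end: the energy there lies 17.3 kcal/mol above the minimum at the product end of the path. The step comes with a reaction energy of -67.1 kcal/mol in electronic energy between the minima at the two ends of the path at B3LYP-D3(BJ)/def2-SVP in the gas phase.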